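`C[O:3][CH:2](N)[C:5](C)(C)[C:6]#N`

Bonds first. O3-C6 forms. C5-C6 breaks. C2-O3 breaks. That is the whole ledger of making and breaking, and I write it down before anything else.

Now the structure. I start from `C[O:3][CH:2](N)[C:5](C)(C)[C:6]#N`. C2 carries the methoxy oxygen O3 and an amino group. C5 sits next to C2 and carries two methyl groups and the cyano carbon C6. The products are `C[C:5](C)=[CH:2]N` and `C[O:3][C:6]#N`. So the cyano group leaves C5 and ends on O3, and the methoxy oxygen leaves C2. C5-C2 rises to a double bond. One molecule becomes two.

Which atoms take part? C2, O3, C6 and C5. At the saddle point the reacting atoms form a ring of four atoms.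

The saddle point and the minima on both sides of it were optimised at B3LYP-D3(BJ)/def2-SVP. Every other level is a single point on those geometries. I fix the convention now: what follows is electronic energy at B3LYP-D3(BJ)/def2-SVP in the gas phase wherever nothing else is named, with each barrier counted from the minimum at the reactant end of the path.

What is open? How high is the barrier? How much does the number depend on the level that I ask?

I take the shifts one level at a time. I begin with the level that keeps the basis set of the geometries: set against B3LYP-D3(BJ)/def2-SVP, B3LYP/def2-SVP//B3LYP-D3(BJ)/def2-SVP moves the barrier, counted from the minimum at the reactant end of the path, by 0.9 kcal/mol, which counts as about the same, both in electronic energy in the gas phase.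

Next level, with a new name in both parts: set against B3LYP-D3(BJ)/def2-SVP, M06-2X/def2-TZVP//B3LYP-D3(BJ)/def2-SVP raises the barrier, counted from the minimum at the reactant end of the path, by 9.4 kcal/mol, both in electronic energy in the gas phase.

The third level, and I note it beside the other two: set against B3LYP-D3(BJ)/def2-SVP, ωB97M-V/def2-TZVP//B3LYP-D3(BJ)/def2-SVP raises the barrier, counted from the minimum at the reactant end of the path, by 6.2 kcal/mol, both in electronic energy in the gas phase.

Now the barriers themselves, in the same order of levels. For this cyano transfer, on the geometries optimised at B3LYP-D3(BJ)/def2-SVP, the saddle point's and those of the minima on both sides, the barrier in electronic energy above the minimum at the reactant end of the path in the gas phase comes to 56.6 kcal/mol at B3LYP-D3(BJ)/def2-SVP, 55.7 kcal/mol at B3LYP/def2-SVP, 66.0 kcal/mol at M06-2X/def2-TZVP and 62.8 kcal/mol at ωB97M-V/def2-TZVP.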